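`C[S@@:1](=[O:8])[C:3]1(c2ccc(C#N)cc2)CC[CH2:2]1>>C[S:1][OH:8].N#Cc1ccc([C:3]2=[CH:2]CC2)cc1`

`C[S@@:1](=[O:8])[C:3]1(c2c(F)c(F)c(F)c(F)c2F)CC[CH2:2]1>>C[S:1][OH:8].Fc1c(F)c(F)c([C:3]2=[CH:2]CC2)c(F)c1F`

The pair shown is made of two reactions of a single class: each time, from left to right as drawn, a sulfoxide syn elimination.

The single change between the two structures is the aryl group on C3: a 4-cyanophenyl group in the 4-cyanophenyl member, a pentafluorophenyl group in the pentafluorophenyl member. The left-hand side of each reaction is one molecule, a sulfoxide built on a four-membered carbon ring. In it, S1 carries a methyl group and O8 and is bonded to the ring at C3. C2 is the ring neighbour of C3 and carries H2. The right-hand side of each reaction holds two molecules. One is a small open-chain molecule, the same in both members, in which S1 carries the methyl group and O8, and O8 carries the former H2. The other is a cyclobutene that bears the aryl group. In both members H2-O8 forms, H2-C2 breaks, C3-S1 breaks, S1-O8 drops to a single bond, and C2-C3 rises to a double bond. On each side the aryl group is bonded directly to C3, an atom whose bonds change, and it stands one bond away from C2. On the left-hand side it also stands one bond away from S1. The cyano group of the 4-cyanophenyl member is attached at the aryl ring position opposite the carbon bonded to C3. In the pentafluorophenyl member, fluorine atoms occupy all five remaining aryl ring positions, including both positions next to the carbon bonded to C3.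

The same structures, those optimised at B3LYP-D3(BJ)/def2-SVP, are used at both levels; only the level changes; the reaction energies stay electronic and in the gas phase; either member's reaction energy is a difference between the separate, relaxed molecules of the two sides: right-hand side less left-hand side; which member has the lower, that is the more negative, reaction energy is said only for differences above 1.0 kcal/mol. At M06-2X/def2-TZVP the reaction energy of the 4-cyanophenyl member is 18.4 kcal/mol and that of the pentafluorophenyl member 17.0 kcal/mol; the pentafluorophenyl member's reaction energy is the lower of the two, by 1.4 kcal/mol. For the reaction energy at ωB97M-V/def2-TZVP the calculation returns 21.2 kcal/mol for the 4-cyanophenyl member and 19.9 kcal/mol for the pentafluorophenyl member; the difference comes to 1.3 kcal/mol, and the lower value belongs to the pentafluorophenyl member. Subtracting the 4-cyanophenyl member's reaction energy from the pentafluorophenyl member's gives the energy of a formal exchange: the pentafluorophenyl member's reaction forwards, the 4-cyanophenyl member's backwards. On going from M06-2X/def2-TZVP to ωB97M-V/def2-TZVP the reaction energy of the 4-cyanophenyl member shifts by +2.8 kcal/mol, the one of the pentafluorophenyl member by +2.9 kcal/mol; the difference reads -1.4 kcal/mol at M06-2X/def2-TZVP and -1.3 kcal/mol at ωB97M-V/def2-TZVP and so changes by 0.1 kcal/mol. In this class, where 79 pairs of 74 reactions are counted, one reaction energy shifts by 1.9 kcal/mol and a pair's difference by 0.2 kcal/mol (median sizes); in eight pairs out of ten the difference changes by 0.5 kcal/mol at most; ranking is possible at M06-2X/def2-TZVP for 51 pairs: at ωB97M-V/def2-TZVP the ranking comes out the same in 48, opposite in none, too close to call in 3; this pair was itself counted for the class. If a pair is a new one of this class, carry the difference at M06-2X/def2-TZVP over unchanged; eight times out of ten the difference at ωB97M-V/def2-TZVP lies within 0.5 kcal/mol of that; of the 51 ranked pairs the ranking survives in 48; single reaction energies are shifted at least twice as much, 1.9 kcal/mol against 0.2 kcal/mol in the median; the 0.5 kcal/mol reflects how the differences scatter, not how accurate either level is. Carried over unchanged, this pair's difference would be off by 0.1 kcal/mol, within the 0.5 kcal/mol allowed; and the pentafluorophenyl member keeps the lower reaction energy from M06-2X/def2-TZVP to ωB97M-V/def2-TZVP.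

How often such an estimate holds was counted on some computed cases of the class; for further cases it may hold less often.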